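The bonds to be made and broken are read off the atom labels of the reaction `O=[C:3]([NH2:1])[CH3:7].NC[CH:9]=[O:5]>>O=[C:3]=[NH:1].NC[CH:9]([OH:5])[CH3:7]`. A class here gathers steps in which the same bonds change; in this step a carbon-carbon bond forms, a hydrogen-oxygen bond forms, a carbon-carbon bond breaks, a hydrogen-nitrogen bond breaks, a carbon-nitrogen single bond becomes a double bond and a carbon-oxygen double bond becomes a single bond; its fellow members are steps that start from two molecules, from a public data set, recomputed here. The class takes in which changing bonds share an atom and leaves out all else in a structure; in size the members go up to 10 non-hydrogen atoms. The left side holds two molecules. In acetamide, `[CH3:7][C:3]([NH2:1])=O`, the carbonyl carbon C3 bears the methyl carbon C7, an oxygen and the amide nitrogen N1, and N1 carries two hydrogens, one of them H1. In aminoacetaldehyde, `NC[CH:9]=[O:5]`, the aldehyde carbon C9 is double-bonded to O5 and bears one hydrogen and an aminomethyl group. Two bonds form: C9-C7 joins the methyl carbon of the amide to the aldehyde carbon, and O5-H1 places the amide hydrogen on the aldehyde oxygen. Two bonds break: C7-C3 is lost from the amide, and N1-H1 is lost at the nitrogen. C3-N1 rises to a double bond and C9-O5 drops to a single bond. At the saddle point the reacting atoms form a ring of six atoms: C3, N1, H1, O5, C9 and C7. The products are isocyanic acid, `[NH:1]=[C:3]=O`, in which C3 bears double bonds to N1 and to its oxygen and N1 bears one hydrogen, and an amino alcohol, `[CH3:7][CH:9]([OH:5])CN`, in which C9 bears the methyl group of C7, the hydroxyl group of O5, one hydrogen and the aminomethyl group. Barriers from the separated molecules, in electronic energy, in the gas phase, on geometries optimised at B3LYP-D3(BJ)/def2-SVP. Between M06-2X/def2-TZVP and ωB97M-V/def2-TZVP this step's barrier moves by +2.2 kcal/mol: from 71.8 kcal/mol to 74.0 kcal/mol. Eight of ten of the 98 steps of its class computed alike show a move between +0.6 kcal/mol and +2.7 kcal/mol, with a median of +1.6 kcal/mol: this step lies inside that span. Add the class's median to a barrier at M06-2X/def2-TZVP: in eight of ten or more of these steps the sum lay within 1.1 kcal/mol of the barrier at ωB97M-V/def2-TZVP; on a next step of the class allow for as much. Taken as it is, this step's barrier at M06-2X/def2-TZVP misses the one at ωB97M-V/def2-TZVP by 2.2 kcal/mol; the sum with the median, 73.4 kcal/mol, is 0.6 kcal/mol off, within the allowance. The 98 steps counted include this step.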